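`Clc1ccc([N:3]=[N+:4]=[N-:6])cc1.N#C[C:5](C#N)=[CH2:8]`

Two bonds have to be made here, N3-C5 and N6-C8, and we write them against the whole step: `Clc1ccc([N:3]=[N+:4]=[N-:6])cc1.N#C[C:5](C#N)=[CH2:8]>>N#C[C:5]1(C#N)[N:3](c2ccc(Cl)cc2)[N:4]=[N:6][CH2:8]1`. Nothing on the board breaks outright. C5-C8 drops to a single bond, and N3-N4 drops to a single bond.

Let us read the labels slowly. N3 is the azide nitrogen that carries the chlorophenyl ring, and it takes C5, the carbon with the two cyano groups. N6 is the far end of the azide chain, and it takes C8, the methylene end of the alkene. N4 stands between N3 and N6. The plus charge on N4 and the minus charge on N6, as drawn, are gone in the product, and the new ring as drawn holds five atoms: C5, N3, N4, N6 and C8.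

The step drawn here, read from left to right, is a 1,3-dipolar cycloaddition of an azide to an alkene.

We locate the saddle point and the minima on both sides at B3LYP-D3(BJ)/def2-SVP in the gas phase. At the saddle point the reacting atoms form a ring of five atoms. These geometries stay on the board from here on, and every other level is a single point on them. Two questions stand open. What does each change of level do to the barrier? And how high is the barrier at each level? For the energies, unless something else is named, an energy here is an electronic energy at B3LYP-D3(BJ)/def2-SVP in the gas phase and a barrier is counted from the separated molecules.

We take the changes of level before the barriers themselves. The opening change concerns one term of the energy, the dispersion term. At B3LYP-D3(BJ)/def2-SVP, in electronic energy, the D3(BJ) dispersion term lowers the barrier, counted from the separated molecules, by 8.5 kcal/mol. The next level changes the basis set alone. In electronic energy in the gas phase, the change from B3LYP-D3(BJ)/def2-SVP to B3LYP-D3(BJ)/def2-TZVP//B3LYP-D3(BJ)/def2-SVP raises the barrier, counted from the separated molecules, by 3.6 kcal/mol. The last level changes both names, functional and basis set. In electronic energy in the gas phase, the change from B3LYP-D3(BJ)/def2-SVP to M06-2X/6-311+G(d,p)//B3LYP-D3(BJ)/def2-SVP raises the barrier, counted from the separated molecules, by 6.1 kcal/mol.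

Now the heights, in the same order of levels. The calculation starts us at a barrier of 10.6 kcal/mol in electronic energy above the separated molecules at B3LYP-D3(BJ)/def2-SVP in the gas phase. Beside it we write a barrier of 19.1 kcal/mol in electronic energy above the separated molecules at B3LYP/def2-SVP//B3LYP-D3(BJ)/def2-SVP in the gas phase. The next line on the board holds a barrier of 14.2 kcal/mol in electronic energy above the separated molecules at B3LYP-D3(BJ)/def2-TZVP//B3LYP-D3(BJ)/def2-SVP in the gas phase. The last line holds a barrier of 16.7 kcal/mol in electronic energy above the separated molecules at M06-2X/6-311+G(d,p)//B3LYP-D3(BJ)/def2-SVP in the gas phase.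

What of the two ends of the step, with the new ring closed? Again we keep the order of levels, and the calculation puts down a -16.1 kcal/mol reaction energy in electronic energy between the separate, relaxed molecules of the two sides at B3LYP-D3(BJ)/def2-SVP in the gas phase. Beside it stands a -7.8 kcal/mol reaction energy in electronic energy between the separate, relaxed molecules of the two sides at B3LYP/def2-SVP//B3LYP-D3(BJ)/def2-SVP in the gas phase. Then we have a -9.9 kcal/mol reaction energy in electronic energy between the separate, relaxed molecules of the two sides at B3LYP-D3(BJ)/def2-TZVP//B3LYP-D3(BJ)/def2-SVP in the gas phase. The last entry is a -19.8 kcal/mol reaction energy in electronic energy between the separate, relaxed molecules of the two sides at M06-2X/6-311+G(d,p)//B3LYP-D3(BJ)/def2-SVP in the gas phase.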